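Student: What has to happen in this step, `C([CH:8]=[CH2:2])N(c1[c:4]c(OC)cc(N)n1)C(NS(c1cc(c(s1)CCOC)C)(=O)=O)=O>>COCCc1c(C)cc(s1)S(=O)(=O)NC(=O)N1c2[c:4](c(OC)cc(N)n2)[C@@H:8]([CH2:2])C1`?

Tutor: One bond has to form, C8-C4, and no bond is drawn as breaking. C2-C8 is the double bond of the allyl group in the reactant; it drops to a single bond in the product, where C2 is a methylene end that carries the radical. What happens here is a closure of a five-membered ring by an aryl radical on an allyl group.

Now look at what stands around the reacting atoms. C4 is the radical carbon of the pyridine ring. One of its ring neighbours bears the methoxy group, and the other bears the urea nitrogen. That same nitrogen holds the methylene carbon attached to C8, so C4 and C8 belong to one molecule and the new bond closes a ring. The amino group sits on the pyridine ring too, and the carbonyl on the urea nitrogen links through the sulfonyl group to the thiophene ring. In the product, C8 is a stereocentre bearing C2 and C4.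

How far apart are C8 and C4 at the transition state? The calculation places C8-C4 at 2.27 Å in the transition state, against C8-C4 at 1.52 Å at the path's end. And what of the allyl double bond? The other bond in question shows C2-C8 measuring 1.33 Å at the start of the path, C2-C8 at 1.35 Å at the saddle point and C2-C8 at 1.49 Å at the path's product end.

What is the barrier, and how does the product compare in energy? One note on the energies: numbers mean gas-phase electronic energy, counted from the minimum at the start of the path. A neural network potential named OrbMol v2 provided coordinates and energies. This step has a barrier of 2.7 kcal/mol. It comes with a -31.6 kcal/mol reaction energy between the path's two minima. The path started from a single initial conformer. The potential aims to copy ωB97M-V with def2-TZVPD.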